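`F[B-:1](F)([CH2:8][CH:2]=[CH2:4])[N+:7](Cc1ccc(Br)cc1)=[CH2:9]`

C4-C9 has to be made and C8-B1 has to be broken in `F[B-:1](F)([CH2:8][CH:2]=[CH2:4])[N+:7](Cc1ccc(Br)cc1)=[CH2:9]>>F[B:1](F)[N:7](Cc1ccc(Br)cc1)[CH2:9][CH2:4][CH:2]=[CH2:8]`. As drawn, from left to right, this step is a transfer of the allyl group from boron to the imine carbon within the adduct of an allylborane with an imine, over a ring of six, giving an aminoborane.

What is the molecule on the left? It is one neutral species with two formal charges, a negative one on B1 and a positive one on N7. The allyl group is bound to B1 through C8, its methylene end. C2 is the middle carbon of that group, and C4 is its other end, a methylene carbon joined to C2 by a double bond. N7 is double-bonded to C9, a methylene carbon.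

What stands on the right? It is again one molecule, now with no formal charge on any atom. A butenyl chain runs from N7 through C9 and C4 to C2 and ends at C8, a terminal methylene carbon. B1 is three-coordinate on this side and four-coordinate on the left.

Which bonds change? C4-C9 forms, and C8-B1 breaks. C2-C8 rises to a double bond, C4-C2 drops to a single bond, and N7-C9 drops to a single bond.

What sits at the reacting atoms? B1 bears two fluorines. N7 bears a para-bromobenzyl group, with the bromine on the benzene ring. C4 and C9 each carry two hydrogens, and the new bond joins these two methylene carbons.

Geometries, harmonic frequencies and energies are all computed at B3LYP-D3(BJ)/def2-SVP in the gas phase; the class is one in which one molecule becomes another; both reaction energies are differences between the reactant and the product, each at its lowest located minimum, product side less reactant side. This step's reaction energy is -23.6 kcal/mol in electronic energy and -21.8 kcal/mol with zero-point energy: a correction of +1.8 kcal/mol. Every vibration keeps some energy even at absolute zero, its zero-point energy, and the correction is the change of that energy; the number of molecules stays the same, so no free motion is traded for vibration: the correction comes from vibrations that have grown stiffer or softer. Leaving the class aside and counting all 17,607 computed steps in which one molecule becomes another, none larger than 26 non-hydrogen atoms, the median of the corrections is 0.0 kcal/mol and four in five fall between -0.9 kcal/mol and +1.9 kcal/mol; without a class to go by, the rule by the count of molecules gives the estimate: the electronic reaction energy itself, with a margin of 1.9 kcal/mol. Counting this class alone, 192 steps give a median correction of +1.8 kcal/mol, four in five between +1.5 kcal/mol and +2.1 kcal/mol; this step's own correction lies inside that range. For a further step of the class: add 1.8 kcal/mol to its electronic reaction energy to obtain the one with zero-point energy; margin 0.3 kcal/mol, and at least four in five of the counted corrections lie that near the median; both margins are on the correction between the two kinds of energy, neither on the level's own error. Here the rule by the count of molecules leaves -23.6 kcal/mol as it stands, and the calculation gives -21.8 kcal/mol: a gap of 1.8 kcal/mol, inside that rule's margin of 1.9 kcal/mol. The class's rule on this step: -23.6 kcal/mol plus 1.8 kcal/mol gives -21.8 kcal/mol, which is the computed value to the tenth; the nearer estimate is the class's.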